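`CO[C@@H:2]1[C:4](=O)[CH:6]=[C:5]1OC(F)(F)F`

What does the barrier of a ring opening do when the group on C5 is changed from trimethylsiloxy to trifluoromethoxy and nothing else in the molecule is touched?

The answer starts from the drawn structures. The trifluoromethoxy member begins as `CO[C@@H]1C(=O)C=C1OC(F)(F)F` and the trimethylsiloxy member as `CO[C@@H]1C(=O)C=C1O[Si](C)(C)C`: each is a four-membered carbon ring that holds a ketone and one ring double bond. With the reacting atoms numbered, the step of the trifluoromethoxy member is `CO[C@@H:2]1[C:4](=O)[CH:6]=[C:5]1OC(F)(F)F>>CO/[CH:2]=[C:5](/OC(F)(F)F)[CH:6]=[C:4]=O`. C2 carries the methoxy group, C4 the carbonyl oxygen, C6 a hydrogen, and C5 the group that is varied.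

The single bond that breaks is C4-C2. C4-C6 rises to a double bond, C5-C2 rises to a double bond, and C6-C5 drops to a single bond. The varied group therefore stands on an atom that keeps all its neighbours: C5 stands next to C2, one end of the breaking bond, and two of the bonds that change order meet on it. The bond from C5 to the oxygen of the varied group is on neither list of change.

Four questions are open. How high is the barrier in each member, and in which direction does the difference run? Where on the path does each transition state stand? What charge sits on C4 and on C2 at that point? Where does each step end?

For the energies, the level is ωB97M-V/def2-TZVP//B3LYP-D3(BJ)/def2-SVP in the gas phase and the energies are given in electronic energy, unless something else is named; a barrier is counted from the reactant at its lowest located minimum. In the calculation, from the trimethylsiloxy member to the trifluoromethoxy member the barrier in electronic energy above the reactant at its lowest located minimum at ωB97M-V/def2-TZVP//B3LYP-D3(BJ)/def2-SVP in the gas phase goes down by 4.0 kcal/mol, from 38.7 kcal/mol to 34.7 kcal/mol.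

Next come the two transition states. For the charges, the bond orders are of Wiberg's kind, in the IAO basis and the charges are IAO charges, at B3LYP-D3(BJ)/def2-SVP. As for the position along the path, the transition state is central in both members. C4 and C2 are the two ends of the breaking bond, and at these atoms the two members are about the same in the charge on C4 and the charge on C2, all at the transition state.

Each step ends at its open chain with a ketene end, `CO/C=C(\C=C=O)OC(F)(F)F` for the trifluoromethoxy member and `CO/C=C(\C=C=O)O[Si](C)(C)C` for the trimethylsiloxy member. From ring to chain, the reaction energy in electronic energy between the separate, relaxed molecules of the two sides at ωB97M-V/def2-TZVP//B3LYP-D3(BJ)/def2-SVP in the gas phase for the trimethylsiloxy member, 5.5 kcal/mol, is higher than that for the trifluoromethoxy member, -1.0 kcal/mol.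

The method that produced the geometries has its own pair of barriers for the two ring openings: the barrier in electronic energy above the reactant at its lowest located minimum at B3LYP-D3(BJ)/def2-SVP in the gas phase for the trimethylsiloxy member, 35.2 kcal/mol, is higher than that for the trifluoromethoxy member, 29.6 kcal/mol.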